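`C[SiH2:5][CH2:1]/[CH:4]=[CH:3]/Cc1ccccc1>>C[SiH2:5][C@@H:3](Cc1ccccc1)[CH:4]=[CH2:1]`

`C[SiH2:5][CH2:1]/[CH:4]=[CH:3]/c1ccc(F)cc1>>C[SiH2:5][C@H:3](c1ccc(F)cc1)[CH:4]=[CH2:1]`

Taken from left to right as drawn, the one reaction is a 1,3-silyl shift of an allylsilane and so is the other.

In the benzyl member and the 4-fluorophenyl member alike, the left-hand side holds a methylsilyl group, with Si5 bonded to the methylene carbon C1, and C1 is joined to C4, which carries a double bond to C3. On the right-hand side of both reactions, Si5 is bonded to C3, and C3 also bears a terminal vinyl group made up of C4 and C1. Si5-C3 forms, Si5-C1 breaks, C1-C4 rises to a double bond and C4-C3 drops to a single bond. The one group that is changed is the substituent on C3: a benzyl group in the benzyl member, a 4-fluorophenyl group in the 4-fluorophenyl member. On both sides it sits directly on C3, an atom whose bonds change; on the left-hand side C3 is an alkene carbon, and on the right-hand side a saturated carbon. In the benzyl member a methylene carbon joins C3 to the phenyl ring; in the 4-fluorophenyl member a ring carbon is bonded to C3 directly, and the fluorine stands para to that carbon.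

Which member has the lower, that is the more negative, reaction energy is said only for differences above 1.0 kcal/mol; one definition serves both members: right-hand side less left-hand side, taken between the reactant and the product, each at its lowest located minimum; the reaction energies compared come from the single level B3LYP-D3(BJ)/def2-SVP, for the gas phase; reactants and products keep the structures optimised at B3LYP-D3(BJ)/def2-SVP, where their harmonic frequencies are computed as well; each free energy is that of ideal gases at 1 atm and 298.15 K. The benzyl member has a reaction energy of 3.7 kcal/mol in electronic energy, the 4-fluorophenyl member one of 6.2 kcal/mol, so that the benzyl member lies 2.5 kcal/mol lower. In free energy the benzyl member shows a reaction energy of 4.5 kcal/mol, the 4-fluorophenyl member one of 6.3 kcal/mol; the benzyl member's reaction energy is the lower of the two, by 1.8 kcal/mol. Subtracting the benzyl member's reaction energy from the 4-fluorophenyl member's gives the energy of a formal exchange: the 4-fluorophenyl member's reaction forwards, the benzyl member's backwards. As the kind of energy changes, the benzyl member's reaction energy shifts by +0.8 kcal/mol, the 4-fluorophenyl member's by +0.1 kcal/mol; the difference was +2.5 kcal/mol and becomes +1.8 kcal/mol: a change of 0.7 kcal/mol. From 183 reactions of this class 241 pairs were formed and counted: 0.4 kcal/mol is the median size of a difference's change, 0.4 kcal/mol that of a reaction energy's shift; in eight pairs out of ten the change is 0.9 kcal/mol or less; 133 pairs can be ranked in electronic energy, and in free energy the ranking is unchanged in 111, reversed in none and lost, as too close, in 22; this pair is part of that count. On a further pair from this class, the difference in free energy can be put equal to the one in electronic energy, a rule that is off by 0.9 kcal/mol or less eight times out of ten; of the 133 ranked pairs the ranking survives in 111; for a single reaction energy the median shift, 0.4 kcal/mol, is not above the 0.4 kcal/mol by which a difference changes; agreement between the two settings is counted; the accuracy of the harmonic treatment is a separate matter. This pair: a change of 0.7 kcal/mol in the difference, within the 0.9 kcal/mol that covers eight pairs in ten; and the benzyl member keeps the lower reaction energy from electronic energy to free energy.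

How often such an estimate holds was counted on some computed cases of the class; for further cases it may hold less often.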